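`C=C[N:1]=[N+:5]=[N-:7].C[C:2]1=[CH:4]C1`

The bonds of this step change within a ring of five atoms at the transition state: N1, N5 and N7 of one molecule, C2 and C4 of the other. The three nitrogens belong to the azide `C=C[N:1]=[N+:5]=[N-:7]`, an unbranched chain running from N1 through N5 to N7, with a formal positive charge drawn on N5 and a formal negative charge on N7. N1 carries the vinyl group, whose carbon-carbon double bond is drawn unchanged on both sides of the reaction. The two carbons belong to the methylcyclopropene `C[C:2]1=[CH:4]C1`, a three-membered ring of C2, C4 and one methylene carbon, with the double bond drawn between C2 and C4. C2 bears the methyl group, and C4 bears one hydrogen.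

Two bonds form in this one step. N1-C4 forms, joining the nitrogen that carries the vinyl group to the carbon that carries the hydrogen, and N7-C2 forms, joining the end nitrogen of the chain to the carbon that carries the methyl group. N1-N5 drops to a single bond, and C4-C2 drops to a single bond. No bond breaks as drawn.

The product `C=C[N:1]1[N:5]=[N:7][C@:2]2(C)C[C@H:4]12` is bicyclic: a five-membered ring of N1, N5, N7, C2 and C4 shares the two carbons C2 and C4 with a three-membered ring, whose third member is the methylene carbon. N5 and N7 are joined by a double bond in the drawn product. The vinyl group stays on N1, now a ring nitrogen bonded to N5 and C4. The methyl group stays on C2, which is bonded to N7, C4 and the methylene carbon. C4 keeps its hydrogen, and both C2 and C4 are drawn as stereocentres.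

For this reaction's class there is a card, counted over 52 reactions that we computed ourselves; as drawn, each is a 1,3-dipolar cycloaddition of an azide to an alkene, and each has a path that joins its two ends; all of them pair an azide with a cyclopropene. The level is ωB97M-V/def2-TZVP//B3LYP-D3(BJ)/def2-SVP in the gas phase, the energies are electronic, and a barrier counts from the separated molecules. The card's median barrier is 14.8 kcal/mol, and eight of ten of its barriers lie between 13.7 kcal/mol and 15.8 kcal/mol. How far such an estimate carries, the members show: left out in turn and given the median of the others, they are missed by 0.9 kcal/mol on the mean; for 90% of them the estimate lies within two kcal/mol. Made without this reaction, the estimate is 14.7 kcal/mol. Its calculated barrier is 15.9 kcal/mol. Among the card's barriers this one lies at the upper edge of the span that holds eight of ten. The estimate missed by 1.2 kcal/mol, too low; that is about as large as the card's mean error of 0.9 kcal/mol. At the saddle point, N1-C4 measures 2.21 Å to 2.31 Å in eight of ten of the card's reactions, 2.25 Å by the card's estimate and 2.26 Å in the calculation; N7-C2 measures 2.19 Å to 2.26 Å in eight of ten of the card's reactions, 2.23 Å by the card's estimate and 2.24 Å in the calculation. The saddle point is early, judged by how far the bond changes have come.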